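The question is how high the barrier of the step `C/[CH:8]=[CH:5]/[C:7](C)(C)[S:9][C:2]#[N:1]>>C[C@H:8]([CH:5]=[C:7](C)C)[N:1]=[C:2]=[S:9]` stands, and which number that word names. Read the groups first. S9 sits on C7, and C7 also carries two methyl groups and is joined to C5. C5 is double bonded to C8, which bears one methyl group. S9 carries the cyano group, made of C2 and N1. In the product `C[C:7](C)=[CH:5][C@@H:8](C)[N:1]=[C:2]=[S:9]`, N1 is bonded to C8 and C7 has become an alkene carbon that still holds its two methyl groups. So N1-C8 forms and S9-C7 breaks. C5-C8 drops to a single bond and N1-C2 drops from a triple to a double bond, while C7-C5 and C2-S9 each rise to a double bond. At the transition state the reacting atoms form a ring of six atoms: C7, S9, C2, N1, C8 and C5.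

As drawn, from left to right, this step is a [3,3]-sigmatropic rearrangement of an allylic cyanate or thiocyanate to an isocyanate or isothiocyanate.

The forecaster reasoned that S9-C7, on a carbon with two methyl groups, would be weak. Those methyl groups should stabilise a transition state with allyl-cation character, and that should lower the barrier. The product should lie clearly below the reactant in energy. The forecaster reasoned that the isomer with nitrogen bound to carbon would be the more stable one. The trisubstituted alkene should also help, and a weak sulfur-carbon bond should give way to a stronger nitrogen-carbon bond.

A height needs a convention. The level is ωB97M-V/def2-TZVP//B3LYP-D3(BJ)/def2-SVP in the gas phase, the energies are given in electronic energy and a barrier is counted from the reactant at its lowest located minimum, unless something else is named. The calculation finds a 22.3 kcal/mol barrier at ωB97M-V/def2-TZVP//B3LYP-D3(BJ)/def2-SVP in the gas phase, in electronic energy, above the reactant at its lowest located minimum. The blind forecast of 25.0 kcal/mol for the barrier in electronic energy above the reactant at its lowest located minimum at ωB97M-V/def2-TZVP//B3LYP-D3(BJ)/def2-SVP in the gas phase lies 2.7 kcal/mol over the calculated value.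

The path's own beginning offers another zero. Taken from there, the step has a 22.3 kcal/mol barrier at ωB97M-V/def2-TZVP//B3LYP-D3(BJ)/def2-SVP in the gas phase, in electronic energy, above the minimum at the reactant end of the path.

Next comes the level of theory, on unchanged geometries. With the saddle point and the minima on both sides kept as optimised at B3LYP-D3(BJ)/def2-SVP, the barrier in electronic energy above the reactant at its lowest located minimum in the gas phase comes to 13.5 kcal/mol at B3LYP-D3(BJ)/def2-SVP, 12.6 kcal/mol at B3LYP-D3(BJ)/6-31G(d), 20.6 kcal/mol at ωB97X-D/def2-SVP and 22.3 kcal/mol at ωB97M-V/def2-TZVP. Two comparisons start from the level of the geometry itself. In electronic energy in the gas phase, the change from B3LYP-D3(BJ)/def2-SVP to B3LYP-D3(BJ)/6-31G(d)//B3LYP-D3(BJ)/def2-SVP moves the barrier, counted from the reactant at its lowest located minimum, by 0.9 kcal/mol: the two values count as about the same. In electronic energy in the gas phase, the change from B3LYP-D3(BJ)/def2-SVP to ωB97X-D/def2-SVP//B3LYP-D3(BJ)/def2-SVP raises the barrier, counted from the reactant at its lowest located minimum, by 7.1 kcal/mol.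

What remains is where the step leads. The path closes with a reaction energy of -11.5 kcal/mol at B3LYP-D3(BJ)/def2-SVP in the gas phase, in electronic energy, between the minima at the two ends of the path. The step also has a reaction energy of -4.2 kcal/mol at ωB97M-V/def2-TZVP//B3LYP-D3(BJ)/def2-SVP in the gas phase, in electronic energy, between the minima at the two ends of the path. The same step carries a reaction energy of -4.1 kcal/mol at ωB97M-V/def2-TZVP//B3LYP-D3(BJ)/def2-SVP in the gas phase, in electronic energy, between the reactant and the product, each at its lowest located minimum. The blind forecast of -15.0 kcal/mol for the reaction energy in electronic energy between the reactant and the product, each at its lowest located minimum at ωB97M-V/def2-TZVP//B3LYP-D3(BJ)/def2-SVP in the gas phase lies 10.9 kcal/mol under the calculated value.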